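`COC(=O)[C:7](C#N)=[N+:4]=[N-:1].NC(=O)[CH:8]=[CH2:2]`

The forecaster thought first of a dipolar addition in which a diazo compound closes a ring onto an alkene. The structures as drawn make the bookkeeping plain: partner A is `COC(=O)C(C#N)=[N+]=[N-]`, which bears N1, N4 and C7, and partner B is `C=CC(N)=O`, which bears C2 and C8. In the reaction `COC(=O)[C:7](C#N)=[N+:4]=[N-:1].NC(=O)[CH:8]=[CH2:2]>>COC(=O)[C@:7]1(C#N)[N:4]=[N:1][CH2:2][C@@H:8]1C(N)=O` two bonds form, C7-C8 and N1-C2, and the product `COC(=O)[C@:7]1(C#N)[N:4]=[N:1][CH2:2][C@@H:8]1C(N)=O` holds a ring of five atoms in which C7 bears both the ester group and the cyano group while C8 bears the amide group.

The forecaster reasoned that the ester group and the cyano group would draw electron density away from C7 and leave it a poor nucleophile. It thought that N1 would keep some nucleophilic character. On the alkene side the forecaster argued that C2 should be the carbon a nucleophile attacks, and that the amide group on C8 should take up the charge pushed toward it. Both partners were thought to be short of electrons, so the orbital match was expected to be poor and the barrier was expected to suffer for it. As to geometry, the forecaster expected the nitrogen end to bind more tightly at the saddle point than the carbon end. It reasoned that the substituents on C7 and on C8 should delay the bond between these two carbons. Both new bonds were expected to be stretched beyond their final lengths yet already partly bonding, and from this the forecaster concluded that the transition state would be central.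

The calculation can now be taken item by item, beginning with geometry. At the saddle point the reacting atoms form a ring of five atoms, and the path has a single stage. For the carbon-carbon contact the optimised structure has a C7-C8 distance of 2.29 Å at the transition state, against a C7-C8 distance of 1.56 Å at the product end of the path. On this distance, the blind forecast of 2.40 Å for C7-C8 at the transition state is 0.11 Å longer than the calculated value and counts as a hit. The contact between nitrogen and carbon appears with an N1-C2 distance of 1.99 Å, to be set beside an N1-C2 distance of 1.47 Å at the product end of the path. The blind forecast of 2.10 Å for N1-C2 at the transition state is 0.11 Å longer than the calculated value and counts as a hit.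

How far have the bonds themselves come? A convention is needed here: by bond order is meant the Wiberg bond order in the IAO basis, by charge the IAO charge, at B3LYP-D3(BJ)/def2-SVP. Within it, the bond order of C7-C8 at the transition state, 0.32, is smaller than that of N1-C2, 0.47. Expressed as progress, C7-C8 has covered 35% of the way to its product bond order at the transition state, and N1-C2 has covered 47% of the way to its product bond order. For the pair as a whole, the two forming bonds have made 41% of their change in bond order on average. Concerning the position of the saddle point along the path, the blind forecast that the transition state would be central holds: this is a central transition state.

The frontier orbitals of the two molecules are also available, and the gap from the HOMO of partner A to the LUMO of partner B at B3LYP-D3(BJ)/def2-SVP, 6.4 eV, is larger than the gap from the HOMO of partner B to the LUMO of partner A at B3LYP-D3(BJ)/def2-SVP, 4.0 eV. The flow of charge between the fragments can be read alongside this: partner A has taken up 0.03 e of charge at the transition state.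

There remains the height of the barrier. For the energies, barriers are counted from the complex of the two partners; unless something else is named they are given in electronic energy, in the gas phase, at ωB97M-V/def2-TZVP//B3LYP-D3(BJ)/def2-SVP. A decomposition of the saddle point into fragments is at hand, in which the electronic distortion energy of partner A at B3LYP-D3(BJ)/def2-SVP in the gas phase, 27.9 kcal/mol, is larger than that of partner B, 9.4 kcal/mol. Against these costs the analysis sets an electronic interaction energy of -27.4 kcal/mol between the two distorted partners at the transition state at B3LYP-D3(BJ)/def2-SVP in the gas phase. The reaction itself comes out with a -18.8 kcal/mol reaction energy in electronic energy between the minima at the two ends of the path at ωB97M-V/def2-TZVP//B3LYP-D3(BJ)/def2-SVP in the gas phase. The computed profile also has a 10.0 kcal/mol barrier in electronic energy above the separated molecules at B3LYP-D3(BJ)/def2-SVP in the gas phase. The quantity that was asked for is a 26.5 kcal/mol barrier in electronic energy above the complex of the two partners at ωB97M-V/def2-TZVP//B3LYP-D3(BJ)/def2-SVP in the gas phase. Here the blind forecast of 18.0 kcal/mol for the barrier in electronic energy above the complex of the two partners at ωB97M-V/def2-TZVP//B3LYP-D3(BJ)/def2-SVP in the gas phase lies 8.5 kcal/mol under the calculated value.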